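Two molecules meet here. In `CS(=O)(=O)[N:9]=[N+:8]=[N-:3]` a chain of three nitrogens, N9, N8 and N3, carries a methylsulfonyl group on its end atom N9, while N8 bears the positive formal charge and N3, at the free end, the negative one. In `C[C:4]#[C:1]COC` the triple bond C1-C4 has a methoxymethyl group on C1 and a methyl group on C4, and both reacting carbons thus carry a carbon substituent.

Which atoms join? The drawing settles that: `CS(=O)(=O)[N:9]=[N+:8]=[N-:3].COC[C:1]#[C:4]C>>COC[c:1]1[n:9](S(C)(=O)=O)[n:8][n:3][c:4]1C`.

As drawn, from left to right, this step is a 1,3-dipolar cycloaddition of an azide to an alkyne.

What does the product look like around the new bonds? N9-C1 forms and N3-C4 forms. The methylsulfonyl group stays on N9, which now stands beside the carbon with the methoxymethyl group. N3 stands beside the carbon with the methyl group. The three nitrogens and the two carbons make up a ring of five atoms.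

Where was the path examined? The saddle point and the minima on both sides were optimised at B3LYP-D3(BJ)/def2-SVP, and each further level in this text is a single point on those geometries. That leaves two open questions: how high is the barrier, and how far does its number differ from level to level?

Here the level is B3LYP-D3(BJ)/def2-SVP in the gas phase, energies are told in electronic energy and a barrier is measured from the separated molecules, save where something else is named.

What barrier belongs to the level of the geometries? The calculation finds a barrier that comes to 9.5 kcal/mol in electronic energy above the separated molecules at B3LYP-D3(BJ)/def2-SVP in the gas phase.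

And what do the single points give for the same step? The opening single point yields a barrier that comes to 16.4 kcal/mol in electronic energy above the separated molecules at M06-2X/6-311+G(d,p)//B3LYP-D3(BJ)/def2-SVP in the gas phase. The second one, with the same functional name and another basis set, brings a barrier that comes to 21.3 kcal/mol in electronic energy above the separated molecules at M06-2X/def2-TZVP//B3LYP-D3(BJ)/def2-SVP in the gas phase. A third single point, with another functional name, comes out with a barrier that comes to 16.6 kcal/mol in electronic energy above the separated molecules at ωB97X-D/6-311+G(d,p)//B3LYP-D3(BJ)/def2-SVP in the gas phase.

What reaction energy goes with each of these levels? The level of the geometries has a reaction energy of -69.8 kcal/mol in electronic energy between the separate, relaxed molecules of the two sides at B3LYP-D3(BJ)/def2-SVP in the gas phase. The opening single point has a reaction energy of -68.3 kcal/mol in electronic energy between the separate, relaxed molecules of the two sides at M06-2X/6-311+G(d,p)//B3LYP-D3(BJ)/def2-SVP in the gas phase. Next in the same order stands a reaction energy of -62.9 kcal/mol in electronic energy between the separate, relaxed molecules of the two sides at M06-2X/def2-TZVP//B3LYP-D3(BJ)/def2-SVP in the gas phase. The last of the four is a reaction energy of -69.5 kcal/mol in electronic energy between the separate, relaxed molecules of the two sides at ωB97X-D/6-311+G(d,p)//B3LYP-D3(BJ)/def2-SVP in the gas phase.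

How large, then, is the shift of the barrier at each single point, and in which direction does it go?

Set against B3LYP-D3(BJ)/def2-SVP, M06-2X/6-311+G(d,p)//B3LYP-D3(BJ)/def2-SVP raises the barrier, counted from the separated molecules, by 6.9 kcal/mol; both barriers are in electronic energy in the gas phase.

Set against B3LYP-D3(BJ)/def2-SVP, M06-2X/def2-TZVP//B3LYP-D3(BJ)/def2-SVP raises the barrier, counted from the separated molecules, by 11.8 kcal/mol; both barriers are in electronic energy in the gas phase.

Set against B3LYP-D3(BJ)/def2-SVP, ωB97X-D/6-311+G(d,p)//B3LYP-D3(BJ)/def2-SVP raises the barrier, counted from the separated molecules, by 7.1 kcal/mol; both barriers are in electronic energy in the gas phase.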